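`FC(F)(F)[C:5]([CH:6]=[C:4]=[O:8])=[O:7].C[C:10](CF)=[O:1]>>C[C@@:10]1(CF)[O:7][C:5](C(F)(F)F)=[CH:6][C:4](=[O:8])[O:1]1`

`C[C:5](=[O:7])[CH:6]=[C:4]=[O:8].C[C:10](CF)=[O:1]>>C[C:5]1=[CH:6][C:4](=[O:8])[O:1][C@@:10](C)(CF)[O:7]1`

One class holds both reactions shown: taken from left to right as drawn, either one is a [4+2] cycloaddition of an alpha-oxoketene with a carbonyl compound to a 1,3-dioxin-4-one.

The single change between the two reactions lies on C5: the trifluoromethyl member carries a trifluoromethyl group there, the methyl member a methyl group. Two molecules stand on the left-hand side of each reaction. One is the alpha-oxoketene, in which C5 is double-bonded to O7 and joined through C6 to the ketene carbon C4, which bears O8. The other is the same ketone in both members, with C10 double-bonded to O1 and bearing a methyl group and a fluoromethyl group. One molecule stands on the right-hand side, and it contains a six-membered ring. That ring runs through O7, C5, C6, C4, O1 and C10. Two bonds are new in it, O7-C10 and C4-O1. No connection of the left-hand side is gone. O7-C5, C6-C4 and C10-O1 each drops to a single bond, and C5-C6 rises to a double bond. On both sides the varied group is bonded directly to C5, an atom whose bonds change. C5 takes part in neither new bond; its neighbour O7 does.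

The level B3LYP-D3(BJ)/def2-SVP and electronic energy are common to the four reaction energies; which member has the lower, that is the more negative, reaction energy is said only for differences above 1.0 kcal/mol; structures are not part of the comparison: reactants and products are the gas-phase ones in both media; right-hand side less left-hand side, taken between the separate, relaxed molecules of the two sides: that is either member's reaction energy. Taken in the gas phase, the reaction energy is -29.9 kcal/mol in the trifluoromethyl member's case and -31.5 kcal/mol in the methyl member's: the methyl member is lower in reaction energy by 1.6 kcal/mol. The trifluoromethyl member's reaction energy in a conductor-like polarizable continuum model of acetonitrile amounts to -27.2 kcal/mol, the methyl member's to -29.3 kcal/mol: a difference of 2.1 kcal/mol, and the methyl member lies lower. The difference, the methyl member's reaction energy less the trifluoromethyl member's, is what a formal exchange would cost or give: the methyl member's reaction forwards together with the trifluoromethyl member's backwards. From the gas phase to the conductor-like model of acetonitrile, +2.7 kcal/mol is the shift of the trifluoromethyl member's reaction energy and +2.2 kcal/mol that of the methyl member's; the difference between the two changes by 0.5 kcal/mol, from -1.6 kcal/mol to -2.1 kcal/mol. For this class the count runs over 824 pairs, which draw on 468 reactions: this change of medium shifts a reaction energy by 1.7 kcal/mol and the difference within a pair by 0.5 kcal/mol, median sizes; in eight pairs out of ten the difference changes by at most 1.1 kcal/mol; of 551 pairs with a lower member in the gas phase, that member is still the lower in the conductor-like model of acetonitrile in 502, the other one in 1, and the call is too close in 48; this pair was itself counted. Looking ahead to the next pair of this class, take the difference in the conductor-like model of acetonitrile to be its value in the gas phase: within 1.1 kcal/mol of that value eight times out of ten; in 502 of the 551 ranked pairs the lower member stays the same; one reaction energy alone shifts by 1.7 kcal/mol in the median, at least double the 0.5 kcal/mol of a difference; the accuracy of the continuum model is not what these counts test. The rule, applied to this pair, misses by 0.5 kcal/mol, within the 1.1 kcal/mol allowed; and the methyl member keeps the lower reaction energy from the gas phase to the conductor-like model of acetonitrile.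

How often such an estimate holds was counted on some computed cases of the class; for further cases it may hold less often.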